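`O=[N+]([O-])c1ccc([C:7]([CH2:2][O:9][CH:8]=[CH2:4])=[CH2:3])cc1`

Start with the ring of atoms in which the bonds change: C4, C8, O9, C2, C7 and C3, six atoms in a chain on the left of the arrow, with C4 and C3 as its two free ends. The reaction as drawn is `O=[N+]([O-])c1ccc([C:7]([CH2:2][O:9][CH:8]=[CH2:4])=[CH2:3])cc1>>O=[N+]([O-])c1ccc([C:7](=[CH2:2])[CH2:3][CH2:4][CH:8]=[O:9])cc1`.

Reading the left side, C4 is a methylene end doubly bonded to C8, and C8 carries O9. O9 is joined to the methylene carbon C2, and C2 is joined to C7. C7 holds the benzene ring, which has the nitro group at the opposite position, and C7 is doubly bonded to the second methylene end, C3. On the right side, C4 and C3 are joined, O9 sits on C8 alone as an aldehyde oxygen, and C2 is a methylene end on C7. So C4-C3 forms and O9-C2 breaks. C8-O9 rises to a double bond and C2-C7 rises to a double bond, while C4-C8 drops to a single bond and C7-C3 drops to a single bond. The benzene ring and the nitro group stand outside the ring of six atoms, and their bonds are the same on both sides of the arrow. The step drawn here, read from left to right, is a Claisen-type [3,3]-sigmatropic rearrangement of an allyl vinyl or allyl aryl ether, sulfide or amine.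

For the numbers along the path, the setting, unless another is named: electronic energy, B3LYP-D3(BJ)/def2-SVP, the gas phase, with a barrier measured from the minimum at the reactant end of the path. For the bonds, the charges are IAO charges and the bond orders are of Wiberg's kind, in the IAO basis. Two pairs of atoms carry the story: C4 with C3, and O9 with C2. Watch their distances and bond orders at a point on the climb. In the calculation, 27% into the stretch of the path in which the bonds change, the electronic energy at B3LYP-D3(BJ)/def2-SVP in the gas phase stands at 21.2 kcal/mol above the minimum at the reactant end of the path; C4-C3 is 2.43 Å long (bond order 0.18), O9-C2 is 1.70 Å long (0.68).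

Where does the transition state lie? The transition state is reached at 42% of the stretch of the path in which the bonds change. How high does it stand? The climb comes out as a 24.7 kcal/mol barrier in electronic energy above the minimum at the reactant end of the path at B3LYP-D3(BJ)/def2-SVP in the gas phase. Beside it stands a 28.9 kcal/mol barrier in electronic energy above the minimum at the reactant end of the path at ωB97M-V/def2-TZVP//B3LYP-D3(BJ)/def2-SVP in the gas phase. The optimised structure of the transition state has the six reacting atoms in a chair. Is that transition state early, late or central? Early or late is judged here by the bond orders: on average the two forming and breaking bonds have come 42% of their way at the transition state (early under 40%, late over 60%), which makes it central; the place on the way, in per cent of the stretch, is a second measure. The path runs in one stage.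

Beyond the saddle point, read C4-C3 and O9-C2 once more. In the computed path, 95% into the stretch of the path in which the bonds change, the electronic energy at B3LYP-D3(BJ)/def2-SVP in the gas phase stands at 3.6 kcal/mol below the minimum at the reactant end of the path; C4-C3 is 1.66 Å long (bond order 0.91), O9-C2 is 2.35 Å long (0.05). At 95% of that stretch the path is not yet at its end: the energy there lies 13.6 kcal/mol above the minimum at the product end of the path. Overall the calculation gives a reaction energy of -17.2 kcal/mol in electronic energy between the minima at the two ends of the path at B3LYP-D3(BJ)/def2-SVP in the gas phase.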